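`Fc1cc(F)cc([C@:6]23O[C@H:9]([CH:8]=[CH:3]2)[C:5](C(F)(F)F)=[C:1]3C(F)(F)F)c1`

Take nothing on trust but the drawing. The bridgehead C6 carries the difluorophenyl group, the bridgehead C9 carries a hydrogen, and C1 and C5 each carry a trifluoromethyl group. One oxygen atom links C6 and C9, C3 and C8 make up a second bridge between them, and C1 and C5 a third. The step as drawn is `Fc1cc(F)cc([C@:6]23O[C@H:9]([CH:8]=[CH:3]2)[C:5](C(F)(F)F)=[C:1]3C(F)(F)F)c1>>Fc1cc(F)cc(-[c:6]2o[cH:9][cH:8][cH:3]2)c1.FC(F)(F)[C:5]#[C:1]C(F)(F)F`. The step drawn here, read from left to right, is a retro-Diels-Alder loss of an alkyne from a 7-oxanorbornadiene to a furan. Two bonds break, C6-C1 and C9-C5. C6-C3 and C8-C9 rise to double bonds, C3-C8 drops to a single bond, and C1 and C5 leave joined by a triple bond.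

What might one make of this before any number? The forecaster reasoned that the gain of the furan ring would stand against the loss of two carbon-carbon single bonds, and it judged the height of the barrier from that balance. Are the two bridgeheads equal, though? The forecaster argued that a stretching C6-C1 would leave partial radical or cationic character at C6 that the aryl ring could delocalise. It expected C6-C1 to change before C9-C5, with C9-C5 following along the same slope. The forecaster concluded that the process would stay in a single stage, with one transition state and no intermediate. The forecaster pictured a transition state that would resemble the fragments more than the adduct, so it expected that transition state to be late.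

Now test all this. What follows is electronic energy at B3LYP-D3(BJ)/def2-SVP in the gas phase wherever nothing else is named, with each barrier counted from the minimum at the reactant end of the path. By bond order is meant the Wiberg bond order in the IAO basis, by charge the IAO charge.

Where along the path does the transition state stand? The transition state lies at 49% of the stretch of the path in which the bonds change. The bonds to inspect are C6-C1 and C9-C5: at 49% of the stretch of the path in which the bonds change the electronic energy at B3LYP-D3(BJ)/def2-SVP in the gas phase is 28.8 kcal/mol above the minimum at the reactant end of the path, with C6-C1 at 2.35 Å (bond order 0.27), C9-C5 at 2.02 Å (0.43).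

How high is the climb? The calculation gives a barrier in electronic energy above the minimum at the reactant end of the path at ωB97M-V/def2-TZVP//B3LYP-D3(BJ)/def2-SVP in the gas phase that comes to 35.9 kcal/mol. Beside it stands a barrier in electronic energy above the minimum at the reactant end of the path at B3LYP-D3(BJ)/def2-SVP in the gas phase that comes to 28.8 kcal/mol. The blind forecast of 30.0 kcal/mol for the barrier in electronic energy above the minimum at the reactant end of the path at B3LYP-D3(BJ)/def2-SVP in the gas phase came out 1.2 kcal/mol too high, which counts as a hit. On the placing of the transition state, the blind forecast that the transition state would be late holds: judged by how far the bond changes have come at the transition state, 62% on average (under 40% early, over 60% late), the transition state is late; the per cent of the stretch says where it lies on the way, which is another measure.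

C6-C1 and C9-C5: do they go one after the other? C6-C1 reaches half of its change at 34% of the stretch of the path in which the bonds change. C9-C5 reaches half of its change at 46% of that stretch. The blind forecast that C6-C1 would change before C9-C5 along the path has the numbers leaning in its favour: they put C6-C1 ahead, though not by enough on every measure for a firm call. For the overall form of the path, the forecast that the path would run in one stage holds: along the path the bonds change in one stage.

What is left of C6-C1 and C9-C5 further along? At 97% of the stretch of the path in which the bonds change the electronic energy at B3LYP-D3(BJ)/def2-SVP in the gas phase is 19.0 kcal/mol above the minimum at the reactant end of the path, with C6-C1 at 2.76 Å (bond order 0.05), C9-C5 at 2.66 Å (0.06). At 97% of that stretch the path is not yet at its end: the energy there lies 7.8 kcal/mol above the minimum at the product end of the path. The step as a whole comes to a reaction energy of 11.2 kcal/mol in electronic energy between the minima at the two ends of the path at B3LYP-D3(BJ)/def2-SVP in the gas phase.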